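Which bonds change in `c1ccc([CH:6]=[N+:5]=[N-:7])cc1.FC(F)[C:9]#[CH:1]>>FC(F)[C:9]1=[CH:1][C@@H:6](c2ccccc2)[N:5]=[N:7]1`, and how high is the barrier of that step?

Two bonds have to form, C6-C1 and N7-C9, while C6-N5 drops to a single bond and C1-C9, a triple bond in the alkyne, becomes a double bond. As drawn, from left to right, this step is a 1,3-dipolar cycloaddition of a diazo compound to an alkyne. The diazo compound is a chain of three atoms, C6, N5 and N7, with the formal positive charge on N5 and the formal negative charge on N7. C6 carries one hydrogen and a phenyl ring. The alkyne has a hydrogen on C1, and on C9 it has a difluoromethyl group, whose carbon carries two fluorines and one hydrogen. The product is a five-membered ring running C6, C1, C9, N7, N5, with the two nitrogens doubly bonded to each other and no formal charges left. C6 has four single bonds there, to its hydrogen, the phenyl ring, N5 and C1, and it is drawn as a stereocentre of one configuration.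

As its zero a barrier has the separated molecules; nothing was optimised in a solvent model: the gas-phase geometries are kept, and the energy in such a model is computed on them as they are; barriers are told in electronic energy, at B3LYP-D3(BJ)/def2-SVP. The barrier of this step is 10.2 kcal/mol in a conductor-like polarizable continuum model of acetonitrile, 9.5 kcal/mol in the SMD (solvation model based on density) continuum model of acetonitrile: a change of -0.7 kcal/mol. Taking the 520 counted steps of the class together, this change of model moves the barrier by -0.8 kcal/mol in the median; -1.3 kcal/mol to -0.2 kcal/mol covers eight of ten steps; this step is one of the counted; it lies within that span. As for a further step of this class, the class's rule gives that step's barrier in the SMD model of acetonitrile as the one in the conductor-like model of acetonitrile less 0.8 kcal/mol, plus or minus 0.6 kcal/mol (so far does the span reach from its median); the margin is on the shift alone, not on how true either model is; more than half of the median shift is margin here (0.6 kcal/mol of 0.8 kcal/mol): the direction carries to a further step, the size much less so. On the present step 10.2 kcal/mol less 0.8 kcal/mol comes out at 9.4 kcal/mol; the calculation in the SMD model of acetonitrile gives 9.5 kcal/mol, so that 0.1 kcal/mol lies between the two, inside the margin; with nothing taken off the gap would be 0.7 kcal/mol.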